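`CO[c:2]1[cH:8][cH:7]c(=O)o[cH:4]1.CO[C:3]#[CH:1]>>CO[C:2]1=[CH:8][C@H:7]2C(=O)O[C@@H:4]1[C:3](OC)=[CH:1]2`

`CO[c:2]1[cH:8][cH:7]c(=O)o[cH:4]1.c1csc([C:3]#[CH:1])c1>>CO[C:2]1=[CH:8][C@H:7]2C(=O)O[C@@H:4]1[C:3](c1cccs1)=[CH:1]2`

The pair shown is made of two reactions of a single class: from left to right as drawn, a Diels-Alder reaction of a 2-pyrone with an alkyne each time.

Same in both, the methoxy member and the 2-thienyl member: the pyrone `CO[c:2]1[cH:8][cH:7]c(=O)o[cH:4]1` on the left-hand side, a six-membered ring carrying a methoxy group on C2, with C7 bonded to the carbonyl carbon and C4 bonded to the ring oxygen. Its partner on the left is a terminal alkyne, with hydrogen on C1 and the varied group on C3: `CO[C:3]#[CH:1]` in the methoxy member, `c1csc([C:3]#[CH:1])c1` in the 2-thienyl member. The right-hand side of each reaction is one bicyclic molecule: `CO[C:2]1=[CH:8][C@H:7]2C(=O)O[C@@H:4]1[C:3](OC)=[CH:1]2` for the methoxy member, `CO[C:2]1=[CH:8][C@H:7]2C(=O)O[C@@H:4]1[C:3](c1cccs1)=[CH:1]2` for the 2-thienyl member. Two bonds form, C7-C1 and C4-C3. A new six-membered carbon ring closes through C7, C8, C2, C4, C3 and C1, and the carbonyl carbon and ring oxygen now bridge C7 and C4. No bond between two atoms is gone as drawn. C7-C8 drops to a single bond, C2-C4 drops to a single bond, C1-C3 is drawn triple on the left and double on the right, and C8-C2 rises to a double bond. The one changed group sits on C3: a methoxy group, bonded through its oxygen, in the methoxy member; a thiophene ring, bonded through its carbon next to sulfur, in the 2-thienyl member. On the left C3 is an alkyne carbon; on the right it is a ring carbon bonded to C4 and double-bonded to C1. On both sides the group stands directly on an atom whose bonds change.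

At neither level is a structure relaxed again: reactants and products stand as optimised at B3LYP-D3(BJ)/def2-SVP; right-hand side less left-hand side, taken between the separate, relaxed molecules of the two sides: that is either member's reaction energy; the reaction energies compared are electronic ones, for the gas phase; lower means more negative or less positive, and a lower member is named only where the two differ by more than 1.0 kcal/mol.

The methoxy member's reaction energy at B3LYP-D3(BJ)/def2-SVP amounts to -52.0 kcal/mol, the 2-thienyl member's to -43.4 kcal/mol: the methoxy member is lower in reaction energy by 8.6 kcal/mol.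

At ωB97M-V/def2-TZVP the methoxy member shows a reaction energy of -55.2 kcal/mol, the 2-thienyl member one of -45.7 kcal/mol, so that the methoxy member lies 9.5 kcal/mol lower.

Subtracting the methoxy member's reaction energy from the 2-thienyl member's gives the energy of a formal exchange: the 2-thienyl member's reaction forwards, the methoxy member's backwards.

The methoxy member's reaction energy shifts by -3.2 kcal/mol between B3LYP-D3(BJ)/def2-SVP and ωB97M-V/def2-TZVP; the 2-thienyl member's shifts by -2.3 kcal/mol; the difference between the two changes by 0.9 kcal/mol, from +8.6 kcal/mol to +9.5 kcal/mol.

From 315 reactions of this class 533 pairs were formed and counted: the median shift of a reaction energy is 1.9 kcal/mol in size, the median change of a difference 0.4 kcal/mol; eight in ten differences change by 0.9 kcal/mol or less; of 414 pairs with a lower member at B3LYP-D3(BJ)/def2-SVP, that member is still the lower at ωB97M-V/def2-TZVP in 391, the other one in none, and the call is too close in 23; this pair was itself counted.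

Looking ahead to the next pair of this class, the difference at B3LYP-D3(BJ)/def2-SVP is kept as the estimate at ωB97M-V/def2-TZVP, with 0.9 kcal/mol either way covering eight cases out of ten; in 391 of the 414 ranked pairs the lower member stays the same; single reaction energies are shifted at least twice as much, 1.9 kcal/mol against 0.4 kcal/mol in the median; agreement between the two settings is counted; the accuracy of either level is a separate matter.

In this pair the difference changes by 0.9 kcal/mol, within the rule's 0.9 kcal/mol; and the methoxy member keeps the lower reaction energy from B3LYP-D3(BJ)/def2-SVP to ωB97M-V/def2-TZVP.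

How often such an estimate holds was counted on some computed cases of the class; for further cases it may hold less often.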